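How close does a forecast made from the drawn structures alone come to the barrier and the transition state of this step?

Let us begin with what the forecaster could see, and what not. The forecaster saw the drawn structures, the bonds that change, the level and the medium, and it saw no number of the calculation. It had no barrier, no distance and no charge in front of it. So we start where it started, with the drawing.

The step as drawn is `O=C1CC[N+:7](=[CH2:3])[N-:2]1.c1coc([C:5]#[CH:9])n1>>O=C1CC[N:7]2[CH2:3][C:5](c3ncco3)=[CH:9][N:2]12`. The step drawn here, read from left to right, is a 1,3-dipolar cycloaddition of an azomethine imine to an alkyne. Partner A is `[CH2:3]=[N+:7]1CCC(=O)[N-:2]1`, which bears N2, C3 and N7, and partner B is `[CH:9]#[C:5]c1ncco1`, which bears C5 and C9.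

Keep your eye on the drawing for a moment. Partner A is a five-membered ring. In it, N7 carries the positive charge and the exocyclic methylene carbon C3, while N2 carries the negative charge and is bonded to the carbonyl carbon. Two ring methylene groups link that carbonyl carbon to N7. Partner B is a terminal alkyne: C5 bears the oxazole ring and C9 carries the hydrogen. Two bonds form, C3-C5 and N2-C9. C3-N7 drops to a single bond, and C5-C9 drops to a double bond. The product has two five-membered rings that share a nitrogen-nitrogen bond.

Here is how the reasoning ran. The forecaster reasoned that N2 would be the nucleophilic end of the dipole and C3 the electrophilic end. It reasoned that the oxazole ring would take up negative character at C5, so attack by N2 at C9 should carry the step. It expected N2-C9 to be the shorter forming bond at the transition state and C3-C5 the longer one. The forecaster judged that the amide would temper the nucleophilicity of N2. The forecaster thought that the oxazole ring would activate the alkyne only mildly. It reasoned from this to a definite figure for the barrier above the complex of the two partners. The forecaster reasoned that a strongly exothermic trade of an alkyne pi bond and the dipole for two sigma bonds would leave the transition state neither very early nor late. It expected a central transition state.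

Now we leave the forecast and turn to the calculation, one item after the other. The path runs in one stage. The saddle point has a single imaginary frequency of 357i cm-1. Before any energy, a word on how to read them: unless the sentence names something else, read every energy as electronic energy at ωB97M-V/def2-TZVP on geometries from B3LYP-D3(BJ)/def2-SVP in the gas phase and every barrier as measured from the complex of the two partners.

Take the frontier orbitals of the two partners. Partner A has the HOMO of partner A at -6.2 eV at B3LYP-D3(BJ)/def2-SVP and the LUMO of partner A at -1.7 eV at B3LYP-D3(BJ)/def2-SVP. Partner B has the HOMO of partner B at -6.8 eV at B3LYP-D3(BJ)/def2-SVP and the LUMO of partner B at -1.3 eV at B3LYP-D3(BJ)/def2-SVP. The two pairings across the partners give a gap of 4.9 eV from the HOMO of partner A to the LUMO of partner B at B3LYP-D3(BJ)/def2-SVP and a gap of 5.1 eV from the HOMO of partner B to the LUMO of partner A at B3LYP-D3(BJ)/def2-SVP.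

For the height of the step, the calculation gives a 13.9 kcal/mol barrier at ωB97M-V/def2-TZVP//B3LYP-D3(BJ)/def2-SVP in the gas phase, in electronic energy, above the complex of the two partners. The blind forecast of 18.0 kcal/mol for the barrier in electronic energy above the complex of the two partners at ωB97M-V/def2-TZVP//B3LYP-D3(BJ)/def2-SVP in the gas phase came out 4.1 kcal/mol too high. The step as a whole comes with a reaction energy of -56.0 kcal/mol at ωB97M-V/def2-TZVP//B3LYP-D3(BJ)/def2-SVP in the gas phase, in electronic energy, between the minima at the two ends of the path.

Next, the distances of the two new bonds. The new carbon-carbon bond ends with a C3-C5 distance of 1.52 Å at the product end of the path, and the saddle point has a C3-C5 distance of 2.26 Å at the transition state. The forecast of 2.40 Å for C3-C5 came out 0.14 Å too long, which counts as a hit. On the nitrogen side, the path ends at an N2-C9 distance of 1.37 Å at the product end of the path and passes through an N2-C9 distance of 2.19 Å at the transition state. The forecast of 2.20 Å for N2-C9 came out 0.01 Å too long, which counts as a hit.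

What happens to the electrons on the four atoms that meet? One convention comes along here: charges are IAO charges and bond orders are Wiberg bond orders in the IAO basis, at B3LYP-D3(BJ)/def2-SVP. The methylene end of partner A shows a charge of -0.22 e on C3 at the reactant end of the path, then a charge of -0.15 e on C3 at the transition state. Its nitrogen end shows a charge of -0.35 e on N2 at the reactant end of the path, then a charge of -0.28 e on N2 at the transition state. On partner B, the carbon bearing the oxazole ring has a charge of -0.07 e on C5 at the reactant end of the path, then a charge of -0.13 e on C5 at the transition state. The terminal carbon has a charge of -0.14 e on C9 at the reactant end of the path, then a charge of -0.13 e on C9 at the transition state.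

How far have the bonds come at the saddle point? The forming bonds have a C3-C5 bond order of 0.29 and an N2-C9 bond order of 0.29. The drawn double bond and triple bond have a C3-N7 bond order of 1.44 and a C5-C9 bond order of 2.42. C3-C5 has covered 28% of the way to its product bond order, and N2-C9 has covered 25% of the way to its product bond order. On average the two forming bonds stand at 27% of their change in bond order. The step shows a synchronicity of 0.94 at the transition state. The blind forecast that the transition state would be central does not hold: the saddle point is early.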